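The groups at the reacting atoms can be read off the step as drawn: `COc1ccc([N+:4](=[CH2:7])[CH-:6]/[CH:8]=[CH:10]\[CH3:2])cc1>>COc1ccc([N:4]([CH3:7])/[CH:6]=[CH:8]\[CH:10]=[CH2:2])cc1`. The step drawn here, read from left to right, is a [1,6] shift of hydrogen from a methyl group, cis to the dipole on the far carbon of the vinyl group, to the methylene end of a vinyl azomethine ylide, giving an N-methyl-1-aminodiene. The reactant, `[CH2:7]=[N+:4]([CH-:6]/[CH:8]=[CH:10]\[CH3:2])c1ccc(OC)cc1`, has a formal plus charge on N4 and a formal minus charge on C6. N4 also bears a para-methoxyphenyl group, whose ring takes no part in the bond changes as drawn. C7 is a methylene carbon with two hydrogens, joined to N4 by a double bond. C2 is a methyl carbon attached to C10, and H2 is one of its three hydrogens. Counted along the chain from C2, the atoms C10, C8, C6 and N4 lie between the two carbons, and C7 is the sixth atom. The product, `[CH2:2]=[CH:10]/[CH:8]=[CH:6]\[N:4]([CH3:7])c1ccc(OC)cc1`, is a neutral amine with no formal charges, and its nitrogen N4 bears a methyl group made from C7 and the former H2. On the product side H2-C7 is the new bond, and H2-C2 is gone. N4-C7 drops to a single bond. C10-C8 also drops to a single bond. C2-C10 rises to a double bond, which makes C2 a terminal methylene carbon. C8-C6 rises to a double bond as well, and N4 and C10 are drawn cis across it. The two reaction energies told here are taken between the reactant and the product, each at its lowest located minimum, as the product side's energy less the reactant side's; in this class one molecule becomes another; the geometries, the harmonic frequencies and the energies all come from one level, B3LYP-D3(BJ)/def2-SVP in the gas phase. This step's reaction energy is -23.2 kcal/mol in electronic energy and -22.2 kcal/mol with zero-point energy: a correction of +1.0 kcal/mol. Every vibration keeps some energy even at absolute zero, its zero-point energy, and the correction is the change of that energy; as many molecules leave as entered, and what changes is how stiff the vibrations are. Across all classes, over 17,607 computed steps in which one molecule becomes another (none larger than 26 non-hydrogen atoms), the corrections centre on a median of 0.0 kcal/mol, with four in five between -0.9 kcal/mol and +1.9 kcal/mol; a step of an unknown class can go by the rule by the count of molecules: its electronic reaction energy alone, with a margin of 1.9 kcal/mol. Taken by itself, this class has 127 counted steps with a median correction of +1.0 kcal/mol, and +0.6 kcal/mol to +1.6 kcal/mol holds four in five; this step lies inside that range. Knowing the class sharpens the estimate: add 1.0 kcal/mol to the electronic reaction energy of a further step to reach the one with zero-point energy, margin 0.6 kcal/mol, and at least four in five of the counted corrections lie that near the median; the two margins come from how far the corrections scatter; the error of the level itself is in neither; a class whose margin is over half of its median (0.6 kcal/mol on 1.0 kcal/mol) settles the correction's sign in four cases of five and leaves its size between +0.6 kcal/mol and +1.6 kcal/mol: the sign carries over, the amount does not. Here the rule by the count of molecules leaves -23.2 kcal/mol as it stands, and the calculation gives -22.2 kcal/mol: a gap of 1.0 kcal/mol, inside that rule's margin of 1.9 kcal/mol. The class's rule on this step: -23.2 kcal/mol plus 1.0 kcal/mol gives -22.2 kcal/mol, which is the computed value to the tenth; of the two the class's rule lands nearer.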